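Question: which bonds change in each of the two rearrangements drawn below, and what does the calculation find for the height of the saddle point in each?

The first reaction starts from `c1c[c:3]([NH2:5])[nH:9]c1` and the second reaction from `O[C:7](O)=[N:10][C:8]#[CH:11]`.

The starting molecule of the first reaction is a pyrrole with an amino group. Its ring has five members, four carbons and the nitrogen N9, and N9 bears one hydrogen. C3 is a ring carbon next to N9, and it carries the amino nitrogen N5 outside the ring. N5 holds two hydrogens, one of which is H5. The three remaining ring carbons bear one hydrogen each. Counting round the molecule gives six bonds to hydrogen: three on carbon, one on N9 and two on N5.

The product is `C1=C[C:3](=[NH:5])[NH2+:9][CH-]1`. The former H5 now sits on N9. The new bond is N9-H5, which forms, and the old bond N5-H5 breaks. One bond forms and one bond breaks in the first reaction, and each of them ends at H5. N5 keeps a single hydrogen, and N5-C3 rises to a double bond: the amino group has become an imine group outside the ring. Both carbon-carbon double bonds of the pyrrole's Kekulé form drop to single bonds, and the bond between them rises to a double bond. N9 carries two hydrogens and a positive formal charge in the product, and the ring carbon on its other side, away from C3, carries a negative formal charge. The ring stays five-membered, and one carbon-carbon double bond is drawn in it. N5, H5, N9 and C3 are the reacting atoms, and at the transition state they form a ring of four.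

The starting molecule of the second reaction is an open chain. C7 bears two hydroxyl groups and is doubly bonded to N10. N10 is singly bonded to C8, and C8 is triply bonded to C11, the end of the chain, which bears one hydrogen. The molecule joins an ethynyl group to the nitrogen of an imine whose carbon holds two hydroxyl groups. It has three bonds to hydrogen: two on oxygen and one on C11.

The product is `O[C:7](O)=[CH:11][C:8]#[N:10]`. C7, with both hydroxyl groups on it, has left N10 and is now attached to C11. C7-C11 forms, drawn as a double bond, and C7-N10 breaks. C11-C8 drops to a single bond, and C8-N10 rises to a triple bond. What was an ethynyl group on nitrogen is now a cyano group on carbon, and the imine has become an alkene with two hydroxyl groups on one of its carbons. The hydrogen on C11 and the two hydroxyl hydrogens stay where they were. C7, N10, C8 and C11 are the reacting atoms, and at the transition state they form a ring of four.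

The drawings show several things in common. In each reaction one bond forms, one bond breaks and at least two further bonds change their order, and in each something shifts from one end of a three-atom unit to the other end. In the first reaction H5 passes from N5 to N9 across C3. In the second reaction C7 passes from N10 to C11 across C8. The drawings also show where the two part. One molecule is a ring and the other a chain. Oxygen is present in the second reaction alone. The product of the first reaction is drawn with two formal charges, that of the second reaction with none. The skeleton of carbon and nitrogen atoms keeps its connections in the first reaction and is rebuilt in the second reaction. The migrating partner is a hydrogen atom in one case and a carbon atom with its two hydroxyl groups in the other.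

Read off the drawings, one or more of the bonds that form or break in the first reaction end at a hydrogen atom, in the second reaction none does; both start from one molecule and end as one.

All barriers here stand at ωB97M-V/def2-TZVP on geometries from B3LYP-D3(BJ)/def2-SVP in the gas phase; each barrier is counted from the minimum at the reactant end of the path. A frequency calculation at B3LYP-D3(BJ)/def2-SVP gives the zero-point and thermal terms; the temperature is 298.15 K. For the first reaction, in kcal/mol: 77.4 in electronic energy, 73.5 with zero-point energy, 73.2 as an enthalpy, 74.0 as a free energy (harmonic, 1 atm), 73.9 as a free energy (low modes after Grimme, 1 M). For the second reaction, in kcal/mol: 75.3 in electronic energy, 72.5 with zero-point energy, 72.6 as an enthalpy, 72.7 as a free energy (harmonic, 1 atm), 72.7 as a free energy (low modes after Grimme, 1 M). A move of the standard state from 1 atm to 1 M changes neither free-energy barrier: one species goes in and one saddle point comes out in each reaction. Apart from the standard state, the last step moves the first reaction's barrier by about 0.0 and the second's by about 0.0 kcal/mol: the low modes' treatment after Grimme.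

With the hydrogen transfer in the aminopyrrole set beside the carbon migration in the chain, counted as the first reaction's barrier less the second's, the gap is +2.1 kcal/mol in electronic energy and +1.2 kcal/mol in free energy (low modes after Grimme, 1 M): it has moved by no more than 1.0 kcal/mol. H5 leaves one nitrogen and arrives at another, and the first reaction's zero-point step, -3.9 kcal/mol, lies between the first and the last tenth of the 276 reactions from one molecule, where a hydrogen goes from nitrogen to nitrogen: median -3.5, first and last tenth -4.4 and -2.5 kcal/mol. The ring of four in the second reaction holds three carbons and one nitrogen: among the 2,894 reactions from one molecule with no hydrogen among the atoms whose bonds form or break, whose changing bonds close a ring of four, the zero-point step has a median of -1.9 and its first and last tenth at -3.3 and -0.8 kcal/mol: the second reaction's, -2.8 kcal/mol, lies between these two tenths. For the hydrogen transfer and the carbon migration in turn, zero-point energy shifts the first reaction's barrier by -3.9 and the second reaction's by -2.8 kcal/mol; 1.1 kcal/mol lies between the two steps, and the lower one is the first reaction's. Turning to the bonds to hydrogen of the two starting molecules, above 2,500 cm-1 the first reaction has six modes in the reactant and five at the saddle point, the second three and three; in both the first count equals the number of bonds to hydrogen atoms. Sorted into the stretches of bonds to hydrogen and everything else, the modes above 2,500 cm-1 move the first reaction's barrier by -5.3 and the second's by -0.1 kcal/mol: the first reaction's part is the lower by 5.2 kcal/mol; all other modes together move the first's by +1.4 and the second's by -2.7 kcal/mol. Hydrogen stands among the reacting atoms on one side of the pair alone, and as in 79 of 100 pairs of this kind, the reaction with a hydrogen among the atoms whose bonds form or break has the lower zero-point step. The modes above 2,500 cm-1 are the stretches of the bonds to hydrogen; in the first reaction the one such bond that breaks has no stretch of that kind at the saddle point: it has become the motion over the barrier, which carries no zero-point energy: so the first reaction's barrier with zero-point energy falls.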